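`O=[N+]([O-])/[CH:8]=[CH:3]/[CH:9]=[CH2:1].COC(=O)[CH:2]=[CH2:7]`

Let us start with the bonds. C1-C7 forms and C8-C2 forms, and these two join the diene `O=[N+]([O-])/[CH:8]=[CH:3]/[CH:9]=[CH2:1]` to the acrylate `COC(=O)[CH:2]=[CH2:7]`. Inside the diene, C1-C9 drops to a single bond, C3-C8 drops to a single bond, and C9-C3 rises to a double bond. In the acrylate, C7-C2 drops to a single bond. What we draw on the right is `COC(=O)[C@H:2]1[C@@H:8]([N+](=O)[O-])[CH:3]=[CH:9][CH2:1][CH2:7]1`, a cyclohexene with the nitro group on C8 and the ester group on C2, on neighbouring ring carbons. At the saddle point the reacting atoms form a ring of six atoms, the diene is s-cis, and the approach is endo.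

The saddle point and the minima on both sides of it are optimised at B3LYP-D3(BJ)/def2-SVP, and every other level we bring in is a single point on those geometries. We need a convention before any energy goes on the board: what follows is electronic energy at B3LYP-D3(BJ)/def2-SVP in the gas phase wherever nothing else is named, with each barrier counted from the separated molecules.

Now the questions. What does the dispersion term do to this barrier? Which way, and by how much, does each of the other levels shift it?

We take the dispersion term by itself to begin with: at B3LYP-D3(BJ)/def2-SVP, in electronic energy, the D3(BJ) dispersion term lowers the barrier, counted from the separated molecules, by 11.5 kcal/mol. Changing the basis set as well, set against B3LYP-D3(BJ)/def2-SVP, B3LYP/6-31G(d)//B3LYP-D3(BJ)/def2-SVP raises the barrier, counted from the separated molecules, by 11.9 kcal/mol, both in electronic energy in the gas phase. Moving on to the next name on our list, set against B3LYP-D3(BJ)/def2-SVP, M06-2X/6-31G(d)//B3LYP-D3(BJ)/def2-SVP raises the barrier, counted from the separated molecules, by 2.6 kcal/mol, both in electronic energy in the gas phase. Then we note that set against B3LYP-D3(BJ)/def2-SVP, PBE0-D3(BJ)/def2-SVP//B3LYP-D3(BJ)/def2-SVP lowers the barrier, counted from the separated molecules, by 1.5 kcal/mol, both in electronic energy in the gas phase. For the remaining level, set against B3LYP-D3(BJ)/def2-SVP, ωB97X-D/6-311+G(d,p)//B3LYP-D3(BJ)/def2-SVP raises the barrier, counted from the separated molecules, by 7.6 kcal/mol, both in electronic energy in the gas phase.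

How high, then, is the barrier itself at each of these levels? Written out in a row on the board, the barrier in electronic energy above the separated molecules in the gas phase, always with the saddle point and the minima on both sides as optimised at B3LYP-D3(BJ)/def2-SVP, comes to 6.7 kcal/mol at B3LYP-D3(BJ)/def2-SVP, 18.6 kcal/mol at B3LYP/6-31G(d), 18.2 kcal/mol at B3LYP/def2-SVP, 9.3 kcal/mol at M06-2X/6-31G(d), 5.3 kcal/mol at PBE0-D3(BJ)/def2-SVP and 14.4 kcal/mol at ωB97X-D/6-311+G(d,p).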